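Every bond survives this step: the benzo ring with its fused sulfur ring, the trifluoromethyl group, the piperidine ring with its spiro dioxolane, and the pyrrole all come through intact, and start and end carry one and the same drawing. Here it is: `O=c1c2[c:8]([s:1]c(n1)N1CCC3(CC1)O[C@@H](C)CO3)[c:7]([cH:2]c(C(F)(F)F)c2)-[n:6]1[c:9]([CH3:3])cc[c:10]1[CH3:5]`. The part that moves is the pyrrole ring, bonded through N6 to C7 of the benzo ring, and the axis to watch is N6-C7. What happens here is the passage of two linked aromatic rings through a common plane. Of the four atoms beside the axis, C10 bears a methyl group, C9 bears a methyl group, C8 belongs to a fused ring and C2 bears a hydrogen. The source of both geometries and energies is the neural network potential OrbMol v2.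

The forecaster saw three real ortho-type groups around the axis, but judged the flat form cheaper than in a biaryl of two six-membered rings, as a five-membered ring splays its substituents outward. At the start it pictured both methyls avoiding the benzo plane, with the link between nitrogen and the electron-poor ring too weak to resist, and it placed the rings almost at right angles, leaning a touch away from sulfur. For the flat form it thought the methyl on C9 had to slide past S1 while the methyl on C10 passed H2, and it took the sulfur contact as the dominant cost. It reasoned that sulfur was large and locked in the fused ring, unable to rotate away, though the ring could flex. It also pictured N6-C7 stretching, the angles at C7 opening toward C2, and the pyrrole tilting to the hydrogen side with H3 and H5 turning to mesh. It counted the methyl on C10 against H2 as a moderate extra penalty and settled on slow rotation that fell short of robust stability for the twisted forms.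

Now for what came out. The potential was trained to match ωB97M-V in def2-TZVPD. First the geometry along the turn. The angle between the two ring planes is about 85° in the first minimum, 9° at the transition state and about 85° in the second minimum. On the twist at the start the forecaster gave 86°, which is about 1° too wide. At the transition state C10 faces C2 and C9 faces C8. The dihedral angle C10-N6-C7-C8 measures 178° at the transition state. Then the axis and the angle beside it. At the saddle point N6-C7 stands at 1.44 Å; it is 1.42 Å in the first minimum and 1.42 Å in the second minimum. The angle C9-N6-C7 is 125° in the first minimum, 131° in the transition state and 125° in the second minimum. Next come the two contacts the forecaster cared about. At the transition state, where C10 meets C2, H5···H2 is down to 1.83 Å. Where C9 passes C8, H3···S1 closes to 2.53 Å at the transition state. Energies last. Counting starts at the first minimum, with gas-phase electronic energy, save where noted. The climb passes through a saddle point 38.7 kcal/mol above the start in electronic energy and carries a barrier of 41.1 kcal/mol in free energy at 298 K, low modes after Grimme. One starting conformer stands behind the barrier. The guess of 20.0 kcal/mol for the barrier in electronic energy came out 18.7 kcal/mol too low. The end minus the start is 0.0 kcal/mol in electronic energy, too little to call one the lower. The free energy of the step at 298 K comes to 0.0 kcal/mol. The passage with C10 facing C8 was not computed.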